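`F[C:6]1=[CH:5][CH2:4][C:8](=[O:9])[CH2:3]1>>[O+:9]#[C-:8].F[C:6]([CH:5]=[CH2:4])=[CH2:3]`

`Cl[C:6]1=[CH:5][CH2:4][C:8](=[O:9])[CH2:3]1>>[O+:9]#[C-:8].Cl[C:6]([CH:5]=[CH2:4])=[CH2:3]`

One class holds both reactions shown: taken from left to right as drawn, either one is a cheletropic loss of carbon monoxide from a cyclic ketone to a diene.

The single change between the two structures is the group on C6: fluorine in the fluoro member, chlorine in the chloro member. The left-hand side of each reaction holds one molecule, a five-membered ring of C3, C4, C5, C6 and C8, with O9 on the ketone carbon C8 and a double bond between C5 and C6. The right-hand side holds two molecules, carbon monoxide and an open-chain diene. The bonds that are gone are C4-C8 and C3-C8. New on the right-hand side are the double bonds C4-C5 and C6-C3 and the triple bond C8-O9, and C5-C6 drops to a single bond. On each side the group is bonded to C6, an atom whose own bonds to C3 and C5 change. On the left-hand side C6 stands next to C3, one end of a broken bond. On the right-hand side C6 is an inner carbon of the diene.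

Lower means further towards the negative; at 1.0 kcal/mol or less apart, two reaction energies are too close to call; neither the kind of energy nor the level changes: each number is an electronic reaction energy at B3LYP-D3(BJ)/def2-SVP; one definition serves both members: right-hand side less left-hand side, taken between the separate, relaxed molecules of the two sides; the four numbers rest on the structures optimised in the gas phase. Taken in the gas phase, the reaction energy is 26.3 kcal/mol in the fluoro member's case and 28.3 kcal/mol in the chloro member's; the fluoro member's reaction energy is the lower of the two, by 2.0 kcal/mol. The reaction energies in a conductor-like polarizable continuum model of toluene are 27.5 kcal/mol (the fluoro member) and 29.4 kcal/mol (the chloro member); the difference comes to 1.9 kcal/mol, and the lower value belongs to the fluoro member. The difference, the chloro member's reaction energy less the fluoro member's, is itself a reaction energy: that of a formal exchange, the chloro member's reaction run forwards and the fluoro member's run backwards. On going from the gas phase to the conductor-like model of toluene the reaction energy of the fluoro member shifts by +1.2 kcal/mol, the one of the chloro member by +1.1 kcal/mol; the difference between the two changes by 0.1 kcal/mol, from +2.0 kcal/mol to +1.9 kcal/mol. For 320 counted pairs from 264 reactions of the class, by size, reaction energies shift by 1.3 kcal/mol in the median and differences change by 0.2 kcal/mol; eight in ten differences change by no more than 0.4 kcal/mol; for the 192 pairs that can be ranked in the gas phase, the ranking in the conductor-like model of toluene is the same in 178, reversed in none and too close to call in 14; this pair was itself counted for the class. In the case of one more pair from this class, the difference in the conductor-like model of toluene can be put equal to the one in the gas phase, a rule that is off by 0.4 kcal/mol or less eight times out of ten; the lower member stays the lower in 178 of 192 pairs that can be ranked; single reaction energies are shifted at least twice as much, 1.3 kcal/mol against 0.2 kcal/mol in the median; the 0.4 kcal/mol reflects how the differences scatter, not how accurate the continuum model is. In this pair the difference changes by 0.1 kcal/mol, within the rule's 0.4 kcal/mol; the ranking is the same both times: the fluoro member lies lower in the gas phase and in the conductor-like model of toluene.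

How often such an estimate holds was counted on some computed cases of the class; for further cases it may hold less often.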